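How far along its path does the saddle point of this step lie, how does that go with the reaction energy, and does this step go with its class?

At the reactant end of the path, before any bond has started to change, there is a single molecule, `O=C1C=C(c2ccc(-c3ccccc3Cl)cc2)OC1=O`. The whole step, with labels on its atoms, is `Clc1ccccc1-c1ccc([C:2]2=[CH:5][C:6](=[O:8])[C:9](=[O:3])[O:4]2)cc1>>Clc1ccccc1-c1ccc([C:2]([CH:5]=[C:6]=[O:8])=[O:4])cc1.[C-:9]#[O+:3]`. The step drawn here, read from left to right, is a loss of carbon monoxide from a furan-2,3-dione to an alpha-oxoketene.

The reactant holds a five-membered ring of four carbons and one oxygen. Going round it, C2 is bonded to C5, C5 to C6, C6 to C9, C9 to O4, and O4 back to C2. C2 and C5 share the one carbon-carbon double bond of the ring. C5 carries a hydrogen and nothing else beyond its two ring neighbours. C6 carries O8 as a ketone oxygen. C9 carries O3 by a double bond and is also bonded to O4, so C9 is the carbon of a cyclic ester group. C6 and C9 are directly bonded, so the two carbonyl groups are neighbours in the ring.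

C2 bears the one substituent on the ring: a phenyl ring joined at its para position to a second phenyl ring, and that second ring has a chlorine ortho to the bond between the two rings. C2 is thus bonded to O4, to C5 and to this aryl group.

Two bonds break, O4-C9 and C9-C6. Both of them end at C9, so C9 leaves the ring with O3 as its one partner. No bond forms between atoms that were unbonded; the other changes are changes of order. C9-O3 rises to a triple bond. O4-C2 rises to a double bond, which makes O4 a ketone oxygen on C2. C5-C2 drops to a single bond. C6-C5 rises to a double bond. O8 stays on C6 and is drawn doubly bonded at both ends of the path.

One molecule goes in and two come out. The open-chain product is `[O:8]=[C:6]=[CH:5][C:2](=[O:4])c1ccc(-c2ccccc2Cl)cc1`, where C2 still bears the aryl group and C5 still bears its hydrogen. The second product is carbon monoxide, `[C-:9]#[O+:3]`, made of C9 and O3 alone.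

A bond's progress is the share made of its change in Wiberg bond order from end to end of the path; the energies, electronic, in the gas phase, at B3LYP-D3(BJ)/def2-SVP, count from the minimum at the reactant end of the path. This step's barrier is 28.6 kcal/mol and its reaction energy +19.5 kcal/mol. At the saddle point O4-C9 measures 2.07 Å (bond order 0.25) and C9-C6 measures 2.09 Å (bond order 0.35). On the mean the two breaking bonds have come 68% of their way at the saddle point; the 158 steps of its class computed alike show a median of 69%, eight of ten between 65% and 74%: this step lies inside that span. These steps split at their median reaction energy, +18.8 kcal/mol: the less uphill half has its saddle points at a median of 67%, the other half at 72%: in this class the bonds have come less far at the saddle points of the less uphill steps; this step is of the more uphill half. Three classes computed alike, in the order of their median reaction energies, each with that median and with the median of how far the bonds have come at its saddle points: 46 steps of the kind a 1,3-dipolar cycloaddition of a nitrile ylide to an alkyne: -91.5 kcal/mol, 16%; 43 steps of the kind a 4 pi electrocyclic ring closure of a pentadienyl cation: -19.5 kcal/mol, 29%; this step's own class, 158 steps: +18.8 kcal/mol, 69%. Of every 100 steps of this step's class 78 have the bond in O4-C9's place further along at the saddle point, 0 the one in C9-C6's place, and in 22 the two are level or no call can be made; in this step O4-C9 is the further along. Within 5 points of the median of this step's class: there lie eight of ten or more of its steps, and so much a next step of the class has to allow for; less far the less uphill that next step is.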